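In `CC[N+:4](=[CH2:9])[O-:2].CS(=O)(=O)/[N:1]=[CH:5]/C>>CC[N:4]1[CH2:9][N:1](S(C)(=O)=O)[C@@H:5](C)[O:2]1`, the bonds that have to be made are C9-N1 and O2-C5, and no atom leaves either molecule. As drawn, from left to right, this step is a 1,3-dipolar cycloaddition of a nitrone to an imine. The nitrone `CC[N+:4](=[CH2:9])[O-:2]` carries an ethyl group on N4, which has a formal positive charge and a double bond to the methylene carbon C9, with its two hydrogens; O2, bound to N4, has a formal negative charge. The imine `CS(=O)(=O)/[N:1]=[CH:5]/C` has a methylsulfonyl group on N1, bound through sulfur, which also carries two doubly bonded oxygens and a methyl group. The other end of the imine, C5, bears a methyl group and one hydrogen. C9-N4 drops to a single bond. N1-C5 drops to a single bond. No link between two atoms is lost altogether. The product `CC[N:4]1[CH2:9][N:1](S(C)(=O)=O)[C@@H:5](C)[O:2]1` is one neutral molecule with a five-membered ring that runs from O2 through N4, C9, N1 and C5 back to O2. In it, N4 has three single bonds, to the ethyl group, C9 and O2, and no formal charge. C9 links the two nitrogens, and C5, a stereocentre drawn with one configuration, links N1 to O2. Each reaction energy is taken between the separate, relaxed molecules of the two sides; only the level of the energy changes: the geometries are those of B3LYP-D3(BJ)/def2-SVP; the energies are electronic, in the gas phase. From B3LYP-D3(BJ)/def2-SVP to ωB97M-V/def2-TZVP this step's reaction energy goes from -29.6 kcal/mol to -29.8 kcal/mol; the shift is -0.2 kcal/mol. Among the 73 steps counted for this class, the median shift is -2.9 kcal/mol and eight of ten fall between -5.4 kcal/mol and -1.5 kcal/mol; this step is among those counted and lies over that span. Given a further step of the class, take 2.9 kcal/mol off the value at B3LYP-D3(BJ)/def2-SVP, and the result estimates its reaction energy at ωB97M-V/def2-TZVP; the margin is 2.5 kcal/mol, that span's farthest reach from its median; what the margin covers is the shift's spread among the counted steps, not the error of either level. For this step the rule yields -29.6 kcal/mol less 2.9 kcal/mol, that is -32.5 kcal/mol; at ωB97M-V/def2-TZVP the calculation gives -29.8 kcal/mol; 2.7 kcal/mol apart, outside the margin.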